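Let us begin at the reactant end of the path, with every bond on the board still as drawn on the left of the arrow. We write the step out in full: `CC(=O)/[CH:4]=[N+:8](\C)[CH2-:6].C/[CH:7]=[CH:1]\C=O>>CC(=O)[C@H:4]1[N:8](C)[CH2:6][C@H:1](C=O)[C@@H:7]1C`. As drawn, from left to right, this step is a 1,3-dipolar cycloaddition of an azomethine ylide to an alkene.

On the left we have two molecules. In one of them, N8 carries a formal positive charge and C6, a methylene end, carries a formal negative charge; N8 also bears a methyl group, and C4 bears an acetyl group. In the other, C7 and C1 are joined by a double bond, with a methyl group on C7 and a formyl group on C1. On the right stands one molecule with a five-membered ring that holds a single nitrogen. Reading the labels round that ring, we go from N8 to C4, on to C7, to C1, to C6 and back to N8. Two bonds form, then: C4-C7 and C6-C1. Each new bond ties an atom of one molecule to an atom of the other: C4 and C6 lie on either side of N8, and C7 and C1 are the two atoms of the double bond. C7-C1 drops to a single bond, and so does C4-N8. The acetyl group stays on C4, the methyl group on C7 and the formyl group on C1, and N8 keeps its methyl group. The molecule on the right carries no formal charges.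

Two conventions go up on the board. Unless the sentence names something else, read every energy as electronic energy at B3LYP-D3(BJ)/def2-SVP in the gas phase and every barrier as measured from the complex of the two partners. Also, by bond order is meant the Wiberg bond order in the IAO basis.

Our eyes go to C4 and C7, and to C6 and C1. Once 1% of the stretch of the path in which the bonds change lies behind, the electronic energy at B3LYP-D3(BJ)/def2-SVP in the gas phase has come to 1.1 kcal/mol above the complex of the two partners; C4-C7 measures 2.67 Å (bond order 0.11), C6-C1 measures 2.79 Å (0.07).

Where on this stretch does the transition state lie? The transition state lies at 35% of the stretch of the path in which the bonds change.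

How high is that saddle point? The calculation gives a barrier of 4.0 kcal/mol at B3LYP-D3(BJ)/def2-SVP in the gas phase, in electronic energy, above the complex of the two partners. Beside it stands a barrier of 4.4 kcal/mol at ωB97M-V/def2-TZVP//B3LYP-D3(BJ)/def2-SVP in the gas phase, in electronic energy, above the complex of the two partners. The shape of this transition state is exo, counted from the formyl group.

What do the bond orders say about the transition state itself? At the transition state the two forming bonds stand, on average, at 28% of their change in bond order; under 40% counts as early and over 60% as late, so it is early; the per cent of the stretch measures something else, the place on the way. In the calculation, the path runs in one stage.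

We turn back to the same four carbons, C4 and C7, C6 and C1. Once 99% of the stretch of the path in which the bonds change lies behind, the electronic energy at B3LYP-D3(BJ)/def2-SVP in the gas phase has come to 29.7 kcal/mol below the complex of the two partners; C4-C7 measures 1.60 Å (bond order 0.92), C6-C1 measures 1.58 Å (0.92).

The path goes on beyond the point at 99% of that stretch: the energy there is still 7.2 kcal/mol above the minimum at the product end of the path. For the whole step we have a -36.9 kcal/mol reaction energy at B3LYP-D3(BJ)/def2-SVP in the gas phase, in electronic energy, between the minima at the two ends of the path. For steps much like this one the more reliable ωB97M-V/def2-TZVP puts the reaction energy about 10 kcal/mol lower than B3LYP-D3(BJ)/def2-SVP does, which would make it about -47 kcal/mol for this step.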